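`O=[C:2]1[CH2:6][C@H:8](OC(F)(F)F)[CH2:9]1`

Two bonds have to break here, C6-C8 and C9-C2. C6-C2 rises to a double bond, and C8-C9 rises to a double bond. Reading the drawing of `O=[C:2]1[CH2:6][C@H:8](OC(F)(F)F)[CH2:9]1`: the ring has four atoms, C2, C6, C8 and C9. C2 carries the carbonyl oxygen, and C8 carries the trifluoromethoxy group. Cut both bonds and the ring falls apart into two molecules. C2 and C6 leave with the oxygen as `C=C=O`, while C8 and C9 leave with the trifluoromethoxy group as `C=COC(F)(F)F`.

As drawn, from left to right, this step is a [2+2] cycloreversion of a cyclobutanone to a ketene and an alkene.

Note to self: the saddle point and the minima on both sides were optimised at B3LYP-D3(BJ)/def2-SVP in the gas phase, and those structures stay in place for everything below. The other two levels, B3LYP-D3(BJ)/6-31G(d) and ωB97X-D/def2-SVP, are single points on them. So the open questions are these. How high does the saddle point stand above the cyclobutanone? How far does that number differ from one level to the next on the same structures? And what does the step cost between the separate molecules?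

Convention for these notes: energies are given in electronic energy at B3LYP-D3(BJ)/def2-SVP in the gas phase, unless something else is named, and a barrier is counted from the reactant at its lowest located minimum.

Shifts come ahead of the barriers. The first of the other levels swaps the basis set and keeps the rest of the name. In the calculation, going from B3LYP-D3(BJ)/def2-SVP to B3LYP-D3(BJ)/6-31G(d)//B3LYP-D3(BJ)/def2-SVP, in electronic energy in the gas phase, moves the barrier, counted from the reactant at its lowest located minimum, by 0.1 kcal/mol, which counts as about the same.

The second swaps the functional and keeps the basis set of the geometry's own level. On the computed energies, going from B3LYP-D3(BJ)/def2-SVP to ωB97X-D/def2-SVP//B3LYP-D3(BJ)/def2-SVP, in electronic energy in the gas phase, raises the barrier, counted from the reactant at its lowest located minimum, by 9.4 kcal/mol.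

Now the barriers themselves, in that same order of levels. As computed, with the saddle point and the minima on both sides kept as optimised at B3LYP-D3(BJ)/def2-SVP, the barrier in electronic energy above the reactant at its lowest located minimum in the gas phase comes to 50.6 kcal/mol at B3LYP-D3(BJ)/def2-SVP, 50.5 kcal/mol at B3LYP-D3(BJ)/6-31G(d) and 60.0 kcal/mol at ωB97X-D/def2-SVP.

The reaction energies get their own paragraph, in the same order again, with the ketene and the alkene taken apart from each other. The step carries a reaction energy in electronic energy between the separate, relaxed molecules of the two sides at B3LYP-D3(BJ)/def2-SVP in the gas phase that comes to 27.6 kcal/mol. Next stands a reaction energy in electronic energy between the separate, relaxed molecules of the two sides at B3LYP-D3(BJ)/6-31G(d)//B3LYP-D3(BJ)/def2-SVP in the gas phase that comes to 29.6 kcal/mol. Last comes a reaction energy in electronic energy between the separate, relaxed molecules of the two sides at ωB97X-D/def2-SVP//B3LYP-D3(BJ)/def2-SVP in the gas phase that comes to 33.8 kcal/mol. Outside that comparison, ωB97M-V/def2-TZVP, which benchmarks usually find more accurate, gives this step a barrier of 56.7 kcal/mol and a reaction energy of +27.2 kcal/mol on the same geometries.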